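Notes for later, on one step. The forecaster had the structures, the bonds that change, the level and the medium to look at; it had no number of the calculation. Here is the step as drawn: `n1(-c2ccc(S(=O)(N3c4c(CCC3)cc(cc4)OC)=O)cc2)c(=O)[c:3](c(Cl)cn1)[Cl:4].c1[c:5]([O-:1])ccc(c1)F>>O=c1n(ncc([c:3]1[O:1][c:5]1ccc(cc1)F)Cl)-c1ccc(S(=O)(=O)N2c3ccc(OC)cc3CCC2)cc1.[Cl-:4]`. As drawn, the step is an attack of an anion at an aromatic carbon that bears a halogen.

Reading the left side: the substrate has a six-membered ring with two adjacent nitrogens and a ring carbonyl group. C3 stands in that ring beside the carbonyl carbon and bears Cl4. The next ring carbon bears the second chlorine. One ring nitrogen carries a benzene ring, and the sulfonyl group stands para to that nitrogen on the benzene ring. The 4-fluorophenoxide carries its negative charge on O1, which is bonded to C5, and its fluorine stands para to O1. On the right, O1 is bonded to both C3 and C5, and Cl4 stands alone as the chloride anion. So C3-O1 forms and C3-Cl4 breaks.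

The forecaster reasoned that the carbonyl group, the ring nitrogens and the neighbouring chlorine would activate C3. The forecaster judged the phenoxide to be a strong nucleophile toward such an acceptor in the gas phase. The forecaster reasoned that the electrostatic stabilisation of the bound partners would be partly given up as the oxygen moved onto the ring carbon. Loss of ring conjugation should add to that cost. The free-energy penalty should be small. Those were the terms expected to set the height of the barrier.

For the geometry, the forecaster reasoned that chloride would be a good leaving group and that the adduct would have little stabilisation. The forecaster pictured one dominant transition state close to the addition. It expected the new carbon-oxygen bond to be well formed but long there. It expected the carbon-chlorine bond to be stretched as C3 pyramidalised and the chlorine bent out of the ring plane.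

Behind both energies and geometries stands a neural network potential named OrbMol v2. On conventions, barriers start from the two partners' complex, in gas-phase free energy (Grimme's treatment of low modes, at 298 K and 1 atm).

Now the height. The computation gives a 9.5 kcal/mol barrier for this step. The blind guess of 10.0 kcal/mol for the barrier lies 0.5 kcal/mol over the calculated value. The step also carries a -23.9 kcal/mol reaction energy, from the first minimum to the last, the products staying together as one complex. The start is one located arrangement of the partners, in one conformer, which need not be the lowest.

Next, the electronic side of the saddle point. GFN2-xTB gave the Wiberg bond orders and the charges. The computed structure has a bond order of 0.41 for C3-O1 at the transition state, a bond order of 0.97 for C3-Cl4 and a bond order of 1.20 for C5-O1. Between the two partners, the 4-fluorophenoxide has given up electron density at the transition state, and the substrate has taken up electron density at the saddle point.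

Last come the lengths. Take the new bond: the optimised structures have C3-O1 of length 1.35 Å at the path's end and C3-O1 measuring 1.86 Å at the saddle. The forecast of 1.90 Å for C3-O1 is 0.04 Å longer than the calculated value. The bond to chlorine shows C3-Cl4 at 1.71 Å in the path's first minimum and C3-Cl4 measuring 1.74 Å at the transition state. The forecast of 1.95 Å for C3-Cl4 is 0.21 Å longer than the calculated value. The potential aims to copy ωB97M-V in def2-TZVPD. To match DFT on similar steps, the energy of the saddle point was lowered by three tenths of a kcal/mol.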